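This case is best taken from the reactant end of the path, where one molecule stands with every bond as drawn, and the reaction as drawn is `C[S@@:7](=[O:6])[S:9][CH2:5]c1ccc(C#N)cc1>>C[S:7][OH:6].N#Cc1ccc([CH:5]=[S:9])cc1`. As drawn, from left to right, this step is a syn elimination of a thiosulfinate over five centres, giving a thiocarbonyl compound and a sulfenic acid.

On the left, the sulfur S7 carries a methyl group and the oxygen O6, and it is joined to a second sulfur, S9. That sulfur is bonded to the carbon C5, a methylene carbon on a benzene ring, and the ring holds a cyano group para to that carbon. C5 bears the hydrogen H5. On the right stand two molecules. One is `C[S:7][OH:6]`, in which S7 keeps its methyl group and O6 now bears the former H5. The other is `N#Cc1ccc([CH:5]=[S:9])cc1`, in which C5 and S9 remain joined.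

Reading the two sides against each other gives the bookkeeping. H5-O6 forms, while H5-C5 and S9-S7 break, so two bonds are lost and one new bond appears. C5-S9 rises to a double bond and S7-O6 drops to a single bond. The hydrogen H5 thus passes from carbon to oxygen, and the sulfur-sulfur link is cut. At the transition state the reacting atoms form a ring of five atoms: H5, C5, S9, S7 and O6. The drawing alone leaves open where the transition state stands and how the changes at H5 are timed.

Throughout what comes next, energies are given in electronic energy at B3LYP-D3(BJ)/def2-SVP in the gas phase, unless something else is named, and a barrier is counted from the minimum at the reactant end of the path. Likewise, the bond orders are of Wiberg's kind, in the IAO basis.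

The atoms to watch along the path are H5, with its neighbours C5 and O6, and the pair S9 and S7. At 1% of the stretch of the path in which the bonds change the electronic energy at B3LYP-D3(BJ)/def2-SVP in the gas phase is 3.5 kcal/mol above the minimum at the reactant end of the path, with H5-O6 at 1.95 Å (bond order 0.06), H5-C5 at 1.11 Å (0.87), S9-S7 at 2.30 Å (0.70). Where on the stretch does the transition state lie? The transition state lies at 49% of the stretch of the path in which the bonds change. The same three bonds, H5-O6, H5-C5 and S9-S7, are the ones to read at this saddle point. At 49% of the stretch of the path in which the bonds change the electronic energy at B3LYP-D3(BJ)/def2-SVP in the gas phase is 14.4 kcal/mol above the minimum at the reactant end of the path, with H5-O6 at 1.23 Å (bond order 0.45), H5-C5 at 1.37 Å (0.43), S9-S7 at 2.53 Å (0.47).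

The calculation assigns the step a barrier in electronic energy above the minimum at the reactant end of the path at B3LYP-D3(BJ)/def2-SVP in the gas phase that comes to 14.4 kcal/mol. Beside it stands a barrier in electronic energy above the minimum at the reactant end of the path at ωB97M-V/def2-TZVP//B3LYP-D3(BJ)/def2-SVP in the gas phase that comes to 24.5 kcal/mol.

How far have the forming and breaking bonds come at the saddle point? The three forming and breaking bonds have made 51% of their change in bond order at the transition state, on average: by that measure (under 40% early, over 60% late) it is central; where it lies on the way, in per cent of the stretch, is another measure. Do H5-C5 and H5-O6 change together or one after the other? Along the path H5-C5 and H5-O6 change together. H5-C5 is half changed at 48% of the stretch of the path in which the bonds change, and H5-O6 is half changed at 49% of that stretch. At the transition state, H5-C5 and H5-O6 are about equally far along. The remaining bond to place is S9-S7. S9-S7 is half changed at 51% of the stretch of the path in which the bonds change. Over its length, the path has a single stage.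

Finally, the point at 49% of the stretch of the path in which the bonds change is not the path's end: its energy stands 9.1 kcal/mol above the minimum at the product end of the path. The step as drawn carries a reaction energy of 5.3 kcal/mol in electronic energy between the minima at the two ends of the path at B3LYP-D3(BJ)/def2-SVP in the gas phase. Oxidised sulfur needs a larger basis than def2-SVP. B3LYP-D3(BJ)/def2-SVP puts this step's reaction energy too low: on the same geometries ωB97M-V/def2-TZVP gives +16.5 kcal/mol.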